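`C[N:1]1[C:9](=[O:4])[C:8](=[O:6])[CH:2]=[C:3]1c1cccc(F)c1`

Which bonds have to be made and which have to be broken among N1, C9 and C8? You can read that from the drawing: `C[N:1]1[C:9](=[O:4])[C:8](=[O:6])[CH:2]=[C:3]1c1cccc(F)c1>>C/[N:1]=[C:3](\c1cccc(F)c1)[CH:2]=[C:8]=[O:6].[C-:9]#[O+:4]`.

The step drawn here, read from left to right, is a loss of carbon monoxide from a pyrrole-2,3-dione to an imidoylketene.

Now go through it with me. On the left you have one molecule, `C[N:1]1[C:9](=[O:4])[C:8](=[O:6])[CH:2]=[C:3]1c1cccc(F)c1`, with a five-membered ring made of N1, C9, C8, C2 and C3. On the right you have two molecules: the open chain `C/N=C(/C=C=O)c1cccc(F)c1` and carbon monoxide, `[C-]#[O+]`.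

What has to break? Two bonds, N1-C9 and C9-C8. What has to form between atoms that stand apart on the left? Nothing: every bond on the right joins atoms that are already neighbours in the reactant.

Where does C9 end up? It leaves the ring with O4 attached, bound to no other atom. C9-O4, drawn as a double bond on the left, is a triple bond on the right.

And the chain? N1-C3 rises to a double bond, which gives you an imine unit. C2-C3 drops to a single bond. C8-C2 rises to a double bond, and C8 now carries double bonds to both C2 and O6, the ketene end of the chain.

What else sits at these atoms? N1 carries a methyl group, C2 carries one hydrogen, and C3 carries a meta-fluorophenyl group. On the right, N1 is bound to two atoms, its methyl carbon and C3.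

The geometries come from B3LYP-D3(BJ)/def2-SVP and stay the same at both levels; reaction energies are differences between the separate, relaxed molecules of the two sides; the comparison is of electronic energies in the gas phase.

This step's reaction energy reads 37.9 kcal/mol at B3LYP/def2-SVP and 41.3 kcal/mol at B3LYP-D3(BJ)/def2-SVP: the reaction energy shifts by +3.4 kcal/mol.

For this class (226 counted steps), the shift has a median of +3.9 kcal/mol, eight of ten from +3.4 kcal/mol to +4.2 kcal/mol; among those counted, this step lies at the lower end of that span.

On a further step of the class, add 3.9 kcal/mol to the value at B3LYP/def2-SVP, and the result estimates that step's reaction energy at B3LYP-D3(BJ)/def2-SVP, allowing 0.5 kcal/mol (how far that span reaches from its median); what the margin covers is the shift's spread among the counted steps, not the error of either level.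

Worked on this step, 37.9 kcal/mol plus 3.9 kcal/mol makes 41.8 kcal/mol, where B3LYP-D3(BJ)/def2-SVP gives 41.3 kcal/mol; the two values lie 0.5 kcal/mol apart, inside the margin. With the geometries unchanged, a better level, ωB97M-V/def2-TZVP, gives this step a reaction energy of +30.5 kcal/mol.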